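I read the drawing before anything else. The reactant is `C=[C:9](C)[N:4](N)[C:8](C)=[CH2:2]`. N4 sits at the centre. It bears an amino group and two isopropenyl arms. One arm is attached through C9, which also bears a methyl group and a terminal methylene. The other arm is attached through C8, which bears a methyl group and is double-bonded to the methylene C2.

Now the product, `C=[C:9](C)[CH2:2]/[C:8](C)=[N:4]/N`. C9 has left N4 and is bonded to C2. C8 is double-bonded to N4. The amino group stays on N4, and the methylene on C9 is untouched.

I make the list. C9-N4 breaks. C2-C9 forms. C2-C8 drops to a single bond. C8-N4 rises to a double bond. That makes four changing bonds among four atoms, N4, C8, C2 and C9, so the reacting atoms close a ring of four at the saddle point. C9 is handed from one terminus of the three-atom unit N4, C8, C2 to the other.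

What do I want to know? How long are the two bonds to C9 at the saddle point? Which of them has changed further? How much has the backbone between N4 and C2 changed with them? And how high is the barrier?

Geometry comes next. The calculation gives lengths of 1.59 Å for C9-N4 and 1.87 Å for C2-C9 at the transition state. C9 is held by both partners in this one picture.

For how far each has changed I need a measure: the charges are IAO charges and the bond orders are of Wiberg's kind, in the IAO basis, at B3LYP-D3(BJ)/def2-SVP on the data set's geometries. On the two bonds to C9, at the transition state, C9-N4 is less advanced than C2-C9. In shares, C9-N4 has made 31% of its change in bond order at the transition state, and C2-C9 has made 62% of its change in bond order. For the backbone the calculation gives a bond order of 1.15 for C2-C8 and a bond order of 1.57 for C8-N4. Where does that place the saddle point between the two sides? By the calculation, on average the two forming and breaking bonds stand at 47% of their change in bond order, and the saddle point is central.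

Does charge build up on the carbon that receives C9? The calculation gives a charge of -0.38 e on C2 at the transition state and a charge of 0.14 e on C9.

Now the energies, and I fix the convention: barriers are counted from the reactant as the data set optimised it on its own; unless something else is named they are given in electronic energy, in the gas phase, at B3LYP-D3/TZVP. The RGD1 data set reports no path followed from this saddle point at a DFT level; it assigned the saddle point to this reaction with a trained classifier; the energies, at B3LYP-D3/TZVP, are the set's own, and the bond orders and charges are ours, at B3LYP-D3(BJ)/def2-SVP on the set's geometries. The data set lists this step in the opposite direction: the side told here as the reactant is the one that it lists as the product, and the barrier told here is counted from the data set's own energies of the saddle point and of that side.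

How high is the climb? The calculation gives a 56.7 kcal/mol barrier in electronic energy at B3LYP-D3/TZVP in the gas phase (above the reactant as the data set optimised it on its own). How do the two sides compare? It gives a reaction energy of -16.2 kcal/mol in electronic energy at B3LYP-D3/TZVP in the gas phase (between the molecules of the two sides, each as the data set optimised it on its own). And for the way back it gives a reverse barrier of 72.8 kcal/mol in electronic energy at B3LYP-D3/TZVP in the gas phase (above the product as the data set optimised it on its own).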